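Note to self: start with what sits on the reacting atoms. In the nitrone `COC(=O)C[N+:7](=[CH2:6])[O-:3]`, N7 carries the side chain, a methylene capped by a methyl ester, as well as the negatively charged oxygen O3, and C6 is a methylene end with two hydrogens. In the alkyne `COC[C:8]#[CH:5]`, C8 carries a methoxymethyl group and C5 is the terminal carbon with its one hydrogen. The product side is `COC[C:8]1=[CH:5][O:3][N:7](CC(=O)OC)[CH2:6]1`.

The step drawn here, read from left to right, is a 1,3-dipolar cycloaddition of a nitrone to an alkyne.

The two molecules become one neutral product, a five-membered ring of one nitrogen, one oxygen and three carbons. Two new bonds close it: C6-C8 forms between the nitrone's methylene end and the alkyne carbon with the methoxymethyl group, and O3-C5 forms between the nitrone oxygen and the alkyne carbon with the hydrogen. On the losing side, no atom pair is cut apart; what is gone is multiple bonding. C6-N7 drops to a single bond, and C8-C5, a triple bond in the alkyne, is drawn as a double bond in the ring. The formal charges on N7 and O3 are gone as well, with N7 now bonded by three single bonds to O3, C6 and the side chain. C8 has no hydrogen on either side.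

The energies are electronic, in the gas phase; the geometries come from B3LYP-D3(BJ)/def2-SVP and stay the same at both levels; each reaction energy is taken between the separate, relaxed molecules of the two sides. The reaction energy of this step is -56.6 kcal/mol at B3LYP-D3(BJ)/def2-SVP, -47.5 kcal/mol at B3LYP-D3(BJ)/def2-TZVP: a shift of +9.1 kcal/mol. In this class, with 416 steps counted, the shift has a median of +7.6 kcal/mol, eight of ten from +6.4 kcal/mol to +8.9 kcal/mol; this step, one of those counted, lies over that span. With a further step of this class in hand, the estimate of the reaction energy at B3LYP-D3(BJ)/def2-TZVP is the value at B3LYP-D3(BJ)/def2-SVP plus 7.6 kcal/mol, usually to within 1.3 kcal/mol, as far as that span reaches from the median; what the margin covers is the shift's spread among the counted steps, not the error of either level. Worked on this step, -56.6 kcal/mol plus 7.6 kcal/mol makes -49.0 kcal/mol; at B3LYP-D3(BJ)/def2-TZVP the calculation gives -47.5 kcal/mol, 1.5 kcal/mol away, outside the margin.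

How often such an estimate holds was counted on some computed cases of the class; for further cases it may hold less often.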